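`C[C:6]1=[CH:2][CH:8]=[CH:9]C1.FC(F)(F)[CH:7]=[O:5]>>C[C@@:6]12C[C@@H:9]([CH:8]=[CH:2]1)[O:5][C@H:7]2C(F)(F)F`

Two new bonds tie a methyl-substituted five-membered ring diene to an aldehyde that carries a trifluoromethyl group: C6-C7 forms and C9-O5 forms, and the product drawn is a bicyclic ether. Partner A is `C[C:6]1=[CH:2][CH:8]=[CH:9]C1`, which bears C2, C6, C8 and C9, and partner B is `[O:5]=[CH:7]C(F)(F)F`, which bears O5 and C7. In the calculation, where the path begins, the two partners lie side by side in one complex.

The IAO charges on the labelled atoms, at B3LYP-D3(BJ)/def2-SVP, in e, each at the reactant end of the path, at the transition state and at the product end: C6 0.01, 0.02, 0.03; C2 -0.16, -0.09, -0.14; C8 -0.15, -0.15, -0.16; C9 -0.13, 0.00, 0.08; C7 0.21, 0.09, 0.04; O5 -0.34, -0.46, -0.41.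

C7 is the aldehyde carbon, next to the trifluoromethyl group, and O5 is the oxygen double-bonded to it. For these carbonyl atoms, the two largest shifts toward negative charge among the labelled atoms on the way to the transition state are C7's and O5's: 0.12 e and 0.12 e. C9 is the diene end that sits beside the ring methylene and bonds to oxygen in the product. The calculation finds that on the way to the transition state C9 has become more positive by 0.13 e: the largest such shift among the labelled atoms.

Bond by bond, the Wiberg order (IAO basis, at B3LYP-D3(BJ)/def2-SVP) at the reactant end of the path, the transition state, the product end: C6-C7 0.04, 0.49, 0.93; C9-O5 0.01, 0.31, 0.89; C2-C8 1.14, 1.45, 1.89; C6-C2 1.71, 1.30, 1.00; C8-C9 1.80, 1.43, 1.01; C7-O5 1.93, 1.43, 0.98.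

C6 is the ring carbon that bears the methyl group, and its bond to C7 is the new carbon-carbon bond; C9-O5 is the new carbon-oxygen bond. The reacting atoms form a ring of six at the endo transition state, and at the transition state C6-C7, which forms, has gone through 51% of its change in bond order, the most among the bonds that form or break, and C9-O5, which forms, through 34%, the least. Both the ring diene and the aldehyde have to change shape on the way there: to reach its shape at the transition state partner A needs 21.8 kcal/mol of electronic energy and partner B 16.4 kcal/mol at B3LYP-D3(BJ)/def2-SVP in the gas phase: the larger part of the distortion is partner A's. Against that cost of bending the diene and the carbonyl group stands an electronic interaction energy of -32.1 kcal/mol between the two distorted partners at the transition state at B3LYP-D3(BJ)/def2-SVP in the gas phase.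

Reactant end of the path, transition state, product end: in that order, the sum of the Wiberg orders of the changing bonds that end at one atom: C7 (C6-C7 and C7-O5): 1.97, 1.92, 1.91, all three within 0.10 of each other; O5 (C9-O5 and C7-O5): 1.94, 1.74, 1.87, the transition state's the lowest of the three; C9 (C9-O5 and C8-C9): 1.81, 1.74, 1.90, the transition state's neither the lowest nor the highest of the three by as much as 0.10.

For the approach of the aldehyde to the diene, the computed result is a barrier in electronic energy above the separated molecules at ωB97M-V/def2-TZVP//B3LYP-D3(BJ)/def2-SVP in the gas phase that comes to 10.5 kcal/mol.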